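In `c1c(OC)c(c(OC)c2C(Nc3c(Oc12)c(C)c([c:3]c3)OC[CH:5]=[CH2:6])=O)C>>COc1c(c(c2c(Oc3c(C)c4[c:3](cc3NC2=O)[CH2:6][CH:5]CO4)c1)OC)C`, the bond C6-C3 has to form, and no bond is drawn as breaking. C6-C5 becomes a single bond.

The change drawn is an attack of an aryl radical on an allyl group that makes a six-membered ring.

Which end of the double bond does C3 meet? The drawn product answers that: C6, the terminal carbon.

What sits around the reacting atoms? In the reactant, C3 is the radical carbon of its ring, with an unsubstituted ring carbon on one side and, on the other, the ring carbon that carries the ether oxygen. That oxygen holds a methylene group, which is bonded to C5. C6 is the terminal methylene of the double bond. In the product, C5 carries the unpaired electron, and C6 is bonded to both C3 and C5.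

How close do C6 and C3 stand at the saddle point, and what has become of the double bond there? The saddle point shows C6-C3 measuring 2.32 Å at the saddle point, beside a C6-C5 separation of 1.34 Å at the transition state.

For comparison, the other two structures give a C6-C5 separation of 1.32 Å at the reactant end and a C6-C5 distance of 1.48 Å at the path's product end. Beside it stands a C6-C3 distance of 1.51 Å at the product end.

How high is the climb to this transition state? For the energies, the measure is gas-phase free energy (1 atm, 298 K, low modes after Grimme), from the minimum on the reactant side. Coordinates and energies come from the neural network potential OrbMol v2. The step has a barrier that comes to 7.7 kcal/mol. One initial conformer underlies the barrier.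

And the balance of the whole step? The calculation arrives at a reaction energy of -37.6 kcal/mol from start to end of the path. The potential stands in for ωB97M-V in def2-TZVPD.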